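Which bonds must be made and broken in `CC(C)(C)[C:8]1([N+:5](=[O:3])[O-:2])CC[CH2:6]1>>CC(C)(C)[C:8]1=[CH:6]CC1.[N:5](=[O:3])[OH:2]`, and how high is the barrier of this step?

As drawn, from left to right, this step is a five-centre loss of nitrous acid from a nitroalkane.

The bond to be made is H6-O2; the bonds to be broken are H6-C6 and C8-N5. The reactant is a cyclobutane with two groups on one ring carbon: C8 carries a tert-butyl group and a nitro group, and has no hydrogen of its own. C6 is a ring methylene carbon bonded directly to C8, and H6 is one of its two hydrogens. The two remaining ring carbons are methylene groups as well. In the nitro group, N5 bears the formal positive charge and is joined to O3 by a double bond and to O2 by a single bond, and O2 bears the formal negative charge. The hydrocarbon product is a cyclobutene: C6-C8 rises to a double bond, C8 still bears the tert-butyl group but has lost the nitro group, and C6 bears a single hydrogen. The second product is neutral nitrous acid, in which O2 bears the former H6 and N5 is bonded to the two oxygens alone.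

Geometries from B3LYP-D3(BJ)/def2-SVP; on them electronic energies in the gas phase, barriers from the reactant at its lowest located minimum. The barrier of this step: 48.4 kcal/mol at M06-2X/def2-TZVP; 46.8 kcal/mol at ωB97M-V/def2-TZVP; the move, -1.6 kcal/mol. In its class 94 steps are computed alike, median move -1.5 kcal/mol; eight of ten of those steps lie between -1.8 kcal/mol and -1.0 kcal/mol: this step lies inside that span. Take the barrier at M06-2X/def2-TZVP of a next step computed alike and add the median of its class; the barrier at ωB97M-V/def2-TZVP should lie within 0.5 kcal/mol of that: in eight of ten cases or more a counted step stayed within the allowance. If nothing is added, this step's barrier at M06-2X/def2-TZVP is 1.6 kcal/mol off the one at ωB97M-V/def2-TZVP; once the median is added the distance is 0.1 kcal/mol (the sum: 46.9 kcal/mol): within the allowance. This step is one of the 94 steps counted.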